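`[N-:8]=[N+:3]=[O:7].COC(=O)c1ccc([C:9]#[C:4]C)cc1`

Take O7-C9 and N8-C4, the two bonds that have to be made, and find their atoms in the reaction as drawn: `[N-:8]=[N+:3]=[O:7].COC(=O)c1ccc([C:9]#[C:4]C)cc1>>COC(=O)c1ccc(-[c:9]2[o:7][n:3][n:8][c:4]2C)cc1`. The step drawn here, read from left to right, is a 1,3-dipolar cycloaddition of nitrous oxide to an alkyne. What stands on the left? One molecule is the nitrous oxide, a chain of three atoms, N8, N3 and O7, with a double bond on each side of N3. You can read the formal charges straight off the drawing: N3 is positive, N8 is negative and O7 has none. The other molecule is an alkyne with a carbon substituent on each end of its triple bond, C9-C4. What sits on those two carbons? C4 carries a methyl group. C9 carries a benzene ring, and that ring has a methyl ester group at the position opposite C9. Now look at the right-hand side, where you find a single molecule with no formal charges. Its new five-membered ring holds one oxygen, two nitrogens and two carbons, and it is joined to the benzene ring at C9 and bears the methyl group at C4. Which end of the chain binds which carbon? O7 binds C9, the carbon with the benzene ring, and N8 binds C4, the carbon with the methyl group. Walk the ring once and you meet O7, N3, N8, C4 and C9. And which bonds are gone? No bond breaks as drawn: O7-N3, N3-N8 and C9-C4 all stand on the right as bonds of the ring. All energies are electronic energies in the gas phase; one set of geometries, optimised at B3LYP-D3(BJ)/def2-SVP, serves both levels; reaction energies are differences between the separate, relaxed molecules of the two sides. For this step the calculation gives a reaction energy of -40.7 kcal/mol at M06-2X/def2-TZVP and of -44.3 kcal/mol at ωB97M-V/def2-TZVP: a shift of -3.6 kcal/mol. In this class, with 119 steps counted, the shift has a median of -3.3 kcal/mol, eight of ten from -3.9 kcal/mol to -3.0 kcal/mol; this step, one of those counted, lies inside that span. With a further step of this class in hand, take 3.3 kcal/mol off its reaction energy at M06-2X/def2-TZVP to estimate the one at ωB97M-V/def2-TZVP, with a margin of 0.6 kcal/mol (how far that span reaches from its median); that margin is on the change of level alone. On this step: -40.7 kcal/mol less 3.3 kcal/mol gives -44.0 kcal/mol; at ωB97M-V/def2-TZVP the calculation gives -44.3 kcal/mol, a gap of 0.3 kcal/mol, inside the margin; taken over unchanged, the value at M06-2X/def2-TZVP would lie 3.6 kcal/mol from the one at ωB97M-V/def2-TZVP.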